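How high is the barrier of this step at each of several levels of theory on one set of structures, and how far does each level stand from the level of the geometry?

The reaction as drawn is `CC(C)Oc1cc[c:8]([N+:6]#[C-:1])cc1>>CC(C)Oc1cc[c:8]([C:1]#[N:6])cc1`. On the left, the ring carbon C8 carries N6, and N6 carries the terminal carbon C1; N6 bears a formal positive charge and C1 a formal negative one. The two ring carbons next to C8 each bear a hydrogen, and the ring position opposite C8 holds an isopropoxy group, joined through its oxygen. On the right, the same two-atom unit hangs on the ring by its carbon: C8 carries C1, and C1 carries N6, with formal charges on neither atom. The link between these two atoms stays in place, and the ring and the isopropoxy group keep all their bonds. Two bonds change in this step: C8-C1 forms and C8-N6 breaks. The step drawn here, read from left to right, is a rearrangement of an isocyanide to a nitrile.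

The saddle point and the minima on both sides were optimised at B3LYP-D3(BJ)/def2-SVP, and every other level here is a single point on those geometries. Three things are open. How high is the barrier at each level? What reaction energy does each level assign? By how much does each level differ from the level of the geometry?

Unless something else is named, an energy here is an electronic energy at B3LYP-D3(BJ)/def2-SVP in the gas phase, and a barrier is counted from the reactant at its lowest located minimum. The optimisation level itself places the saddle point at a barrier in electronic energy above the reactant at its lowest located minimum at B3LYP-D3(BJ)/def2-SVP in the gas phase that comes to 41.4 kcal/mol. The first single point yields a barrier in electronic energy above the reactant at its lowest located minimum at B3LYP/def2-SVP//B3LYP-D3(BJ)/def2-SVP in the gas phase that comes to 41.2 kcal/mol. The second brings a barrier in electronic energy above the reactant at its lowest located minimum at M06-2X/6-31G(d)//B3LYP-D3(BJ)/def2-SVP in the gas phase that comes to 38.3 kcal/mol. The third brings a barrier in electronic energy above the reactant at its lowest located minimum at M06-2X/def2-TZVP//B3LYP-D3(BJ)/def2-SVP in the gas phase that comes to 37.9 kcal/mol. The last single point yields a barrier in electronic energy above the reactant at its lowest located minimum at ωB97M-V/def2-TZVP//B3LYP-D3(BJ)/def2-SVP in the gas phase that comes to 36.8 kcal/mol.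

Now the two ends of the step. The optimisation level assigns the rearrangement a -20.1 kcal/mol reaction energy in electronic energy between the separate, relaxed molecules of the two sides at B3LYP-D3(BJ)/def2-SVP in the gas phase. The first single point assigns it a -20.3 kcal/mol reaction energy in electronic energy between the separate, relaxed molecules of the two sides at B3LYP/def2-SVP//B3LYP-D3(BJ)/def2-SVP in the gas phase. The second gives a -20.7 kcal/mol reaction energy in electronic energy between the separate, relaxed molecules of the two sides at M06-2X/6-31G(d)//B3LYP-D3(BJ)/def2-SVP in the gas phase. The third gives a -20.2 kcal/mol reaction energy in electronic energy between the separate, relaxed molecules of the two sides at M06-2X/def2-TZVP//B3LYP-D3(BJ)/def2-SVP in the gas phase. The last gives a -20.8 kcal/mol reaction energy in electronic energy between the separate, relaxed molecules of the two sides at ωB97M-V/def2-TZVP//B3LYP-D3(BJ)/def2-SVP in the gas phase.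

What remains is the size of each shift in the barrier, taken in the same order of levels. For the first single point, the comparison concerns the dispersion term: at B3LYP-D3(BJ)/def2-SVP, in electronic energy, the D3(BJ) dispersion term moves the barrier, counted from the reactant at its lowest located minimum, by 0.2 kcal/mol, which counts as about the same. For the second, set against B3LYP-D3(BJ)/def2-SVP, M06-2X/6-31G(d)//B3LYP-D3(BJ)/def2-SVP lowers the barrier, counted from the reactant at its lowest located minimum, by 3.2 kcal/mol, both in electronic energy in the gas phase. For the third, set against B3LYP-D3(BJ)/def2-SVP, M06-2X/def2-TZVP//B3LYP-D3(BJ)/def2-SVP lowers the barrier, counted from the reactant at its lowest located minimum, by 3.6 kcal/mol, both in electronic energy in the gas phase. For the last, set against B3LYP-D3(BJ)/def2-SVP, ωB97M-V/def2-TZVP//B3LYP-D3(BJ)/def2-SVP lowers the barrier, counted from the reactant at its lowest located minimum, by 4.7 kcal/mol, both in electronic energy in the gas phase.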